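In `Br[C:2]#[N+:8][O-:7]` the carbon C2 carries a bromine atom and is joined through N8 to the terminal oxygen O7, which bears the formal negative charge. In `O=[N+]([O-])/[CH:5]=[CH:9]/C1CC1` the alkene carbon C5 carries the nitro group and C9 carries the cyclopropyl group, the two lying trans across the double bond. The product `O=[N+]([O-])[C@H:5]1[O:7][N:8]=[C:2](Br)[C@@H:9]1C1CC1` contains a ring of five atoms. C2-C9 forms and O7-C5 forms in the same step, while C2-N8 drops to a double bond and C9-C5 drops to a single bond.

The forecaster reasoned that the nitro group would draw electron density from the alkene and so make it a good partner for the dipole. It reasoned that the bromine on C2 would make the dipole a poorer nucleophile, which should offset part of that help. The barrier was therefore expected in the ordinary range of additions of this kind. For the reaction energy the forecaster argued that trading pi bonds for two sigma bonds in an unstrained ring should release much energy. It thought that the trans arrangement of the two substituents on the saturated carbons would be accommodated easily.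

A convention is needed for the energies: what follows is electronic energy at ωB97M-V/def2-TZVP on geometries from B3LYP-D3(BJ)/def2-SVP in the gas phase wherever nothing else is named, with each barrier counted from the separated molecules. The saddle point lies at an 11.6 kcal/mol barrier in electronic energy above the separated molecules at ωB97M-V/def2-TZVP//B3LYP-D3(BJ)/def2-SVP in the gas phase. On the height of this climb, the blind forecast of 12.0 kcal/mol for the barrier in electronic energy above the separated molecules at ωB97M-V/def2-TZVP//B3LYP-D3(BJ)/def2-SVP in the gas phase was 0.4 kcal/mol too high, which counts as a hit. The blind forecast of -41.0 kcal/mol for the reaction energy in electronic energy between the separate, relaxed molecules of the two sides at ωB97M-V/def2-TZVP//B3LYP-D3(BJ)/def2-SVP in the gas phase was 14.4 kcal/mol too high.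

The kind of energy comes next. Adding vibrational terms, going from electronic energy to electronic energy with zero-point energy at B3LYP-D3(BJ)/def2-SVP in the gas phase moves the barrier, counted from the separated molecules, by 0.6 kcal/mol, which counts as about the same. Likewise, going from electronic energy to enthalpy at B3LYP-D3(BJ)/def2-SVP in the gas phase moves the barrier, counted from the separated molecules, by 0.2 kcal/mol, which counts as about the same. With the free energy the number changes: going from electronic energy to free energy (harmonic, 1 atm) at B3LYP-D3(BJ)/def2-SVP in the gas phase raises the barrier, counted from the separated molecules, by 13.1 kcal/mol. The corresponding value is a 24.7 kcal/mol barrier in free energy (harmonic, 1 atm) above the separated molecules at ωB97M-V/def2-TZVP//B3LYP-D3(BJ)/def2-SVP in the gas phase. Treating the low modes differently gives a 24.8 kcal/mol barrier in free energy (low modes after Grimme, 1 atm) above the separated molecules at ωB97M-V/def2-TZVP//B3LYP-D3(BJ)/def2-SVP in the gas phase. The standard state of a free energy for dissolved species fixes each species at unit molar concentration in place of unit pressure of an ideal gas. With that state the calculation yields a 22.9 kcal/mol barrier in free energy (low modes after Grimme, 1 M) above the separated molecules at ωB97M-V/def2-TZVP//B3LYP-D3(BJ)/def2-SVP in the gas phase.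

The level of theory is the next variable: with the saddle point and the minima on both sides kept as optimised at B3LYP-D3(BJ)/def2-SVP, the barrier in electronic energy above the separated molecules in the gas phase comes to 6.7 kcal/mol at B3LYP-D3(BJ)/def2-SVP, 13.0 kcal/mol at B3LYP/6-31G(d), 11.2 kcal/mol at ωB97X-D/def2-SVP and 11.6 kcal/mol at ωB97M-V/def2-TZVP. Against the geometry's own level, going from B3LYP-D3(BJ)/def2-SVP to B3LYP/6-31G(d)//B3LYP-D3(BJ)/def2-SVP, in electronic energy in the gas phase, raises the barrier, counted from the separated molecules, by 6.3 kcal/mol, and going from B3LYP-D3(BJ)/def2-SVP to ωB97X-D/def2-SVP//B3LYP-D3(BJ)/def2-SVP, in electronic energy in the gas phase, raises the barrier, counted from the separated molecules, by 4.5 kcal/mol.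

The medium remains. For the polar solvent, going from the gas phase to a conductor-like polarizable continuum model of acetonitrile at B3LYP-D3(BJ)/def2-SVP, in electronic energy, raises the barrier, counted from the separated molecules, by 1.9 kcal/mol, and going from the gas phase to the SMD (solvation model based on density) continuum model of acetonitrile at B3LYP-D3(BJ)/def2-SVP, in electronic energy, raises the barrier, counted from the separated molecules, by 1.2 kcal/mol. For the other solvent, going from the gas phase to a conductor-like polarizable continuum model of toluene at B3LYP-D3(BJ)/def2-SVP, in electronic energy, raises the barrier, counted from the separated molecules, by 1.1 kcal/mol, and going from the gas phase to the SMD (solvation model based on density) continuum model of toluene at B3LYP-D3(BJ)/def2-SVP, in electronic energy, raises the barrier, counted from the separated molecules, by 1.4 kcal/mol.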